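Let us start with what the drawing gives us. One partner is `O=[C:1]=[CH:7]Br`: C1 carries the oxygen through a double bond and is doubly bonded to C7, and C7 carries a bromine and one hydrogen. The other partner is `C1CO[CH:4]=[CH:3]C1`, a six-membered ring with one oxygen in it; C4 sits right next to that oxygen, and C3 is bonded to a ring methylene group. In the product `O=[C:1]1[C@H:7](Br)[C@@H:4]2OCCC[C@H:3]12` C7-C4 forms and C1-C3 forms, so a four-membered ring closes onto the six-membered one. C7-C1 drops to a single bond, and C3-C4 drops to a single bond as well.

Now we want the height of the saddle point, and here we have to be careful about what we ask. In which kind of energy do we quote it? And from where do we count? We fix a convention before anything else: barriers are counted from the separated molecules; unless something else is named they are given in electronic energy, in the gas phase, at ωB97M-V/def2-TZVP//B3LYP-D3(BJ)/def2-SVP.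

In that convention the calculation finds an 8.9 kcal/mol barrier in electronic energy above the separated molecules at ωB97M-V/def2-TZVP//B3LYP-D3(BJ)/def2-SVP in the gas phase.

Next we walk through the kinds of energy. Zero-point energy is the vibrational energy that a molecule keeps even in its lowest vibrational state. With it included we have a 10.8 kcal/mol barrier in electronic energy with zero-point energy above the separated molecules at ωB97M-V/def2-TZVP//B3LYP-D3(BJ)/def2-SVP in the gas phase. The thermal step beyond that leaves us with a 10.1 kcal/mol barrier in enthalpy above the separated molecules at ωB97M-V/def2-TZVP//B3LYP-D3(BJ)/def2-SVP in the gas phase. Then comes the free energy, where the same saddle point appears as a 24.0 kcal/mol barrier in free energy (harmonic, 1 atm) above the separated molecules at ωB97M-V/def2-TZVP//B3LYP-D3(BJ)/def2-SVP in the gas phase. Treating the low modes differently, we get a 24.2 kcal/mol barrier in free energy (low modes after Grimme, 1 atm) above the separated molecules at ωB97M-V/def2-TZVP//B3LYP-D3(BJ)/def2-SVP in the gas phase. What does the standard state do? Going back to the harmonic treatment and changing the standard state, we write down a 22.1 kcal/mol barrier in free energy (harmonic, 1 M) above the separated molecules at ωB97M-V/def2-TZVP//B3LYP-D3(BJ)/def2-SVP in the gas phase.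

That leaves our second question. From where else can we count? For the same saddle point the computed climb is a 12.7 kcal/mol barrier in electronic energy above the complex of the two partners at ωB97M-V/def2-TZVP//B3LYP-D3(BJ)/def2-SVP in the gas phase.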